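Take the step `C=C/[CH:9]=[N+:6](\C)[CH2-:3].CO[CH:2]=[CH2:8]>>C=C[C@H:9]1[N:6](C)[CH2:3][C@H:2](OC)[CH2:8]1`: which bonds have to be made, and which broken? As drawn, from left to right, this step is a 1,3-dipolar cycloaddition of an azomethine ylide to an alkene. Two new bonds appear on the product side: C9-C8 forms, and C3-C2 forms. What is gone? No bond breaks outright, but two double bonds of the left-hand side are lost: C9-N6 drops to a single bond, and C8-C2 drops to a single bond. Now the molecules. The azomethine ylide `C=C/[CH:9]=[N+:6](/[CH2-:3])C` has a methylene end at C3 with the formal negative charge, N6 with the formal positive charge and a methyl group, and C9 with one hydrogen and a vinyl group. Its partner `[CH2:8]=[CH:2]OC` is methyl vinyl ether: C2 carries the methoxy group and one hydrogen, and C8 is a methylene end. On the right stands a single molecule, the neutral pyrrolidine `C=C[C@@H:9]1[CH2:8][C@@H:2](OC)[CH2:3][N:6]1C`. Its ring of five atoms runs N6, C3, C2, C8, C9 and back to N6. Which ring atoms are stereocentres? C9 and C2, with C8 between them. The comparison is of electronic energies in the gas phase; reaction energies are differences between the separate, relaxed molecules of the two sides; only the level of the energy changes: the geometries are those of B3LYP-D3(BJ)/def2-SVP. This step's reaction energy is -60.1 kcal/mol at M06-2X/def2-TZVP and -66.1 kcal/mol at ωB97M-V/def2-TZVP; the shift is -6.0 kcal/mol. In this class, with 449 steps counted, shifts run from -5.3 kcal/mol to -3.6 kcal/mol in eight cases of ten, with a median of -4.5 kcal/mol; this step, one of those counted, lies under that span. Given a further step of the class, the reaction energy at ωB97M-V/def2-TZVP is estimated as the one at M06-2X/def2-TZVP less 4.5 kcal/mol, with a margin of 0.9 kcal/mol, as far as that span reaches from the median; that margin is on the change of level alone. Worked on this step, -60.1 kcal/mol less 4.5 kcal/mol makes -64.6 kcal/mol; the value computed at ωB97M-V/def2-TZVP is -66.1 kcal/mol; 1.5 kcal/mol apart, outside the margin.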